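Every bond stays in place through this step, and each molecule is drawn alike at its two ends; only the arrangement about one bond is new. Here is case A, `N(=C(\N(C)C)c1[cH:5][c:2](sc1)[NH:6][C:7]([c:4]1n(nc(C)c1)-c1c(cc2ccccc2c1)F)=[O:3])/[H]`, and here is case B, `[NH:13]([c:11]1[nH:10]nc(CC)c1CC)[C:14](=[O:8])C(=[O:9])Nc1ccc(Cl)c(F)c1`. In each the step is a turn around the bond from carbon to nitrogen of an N-aryl amide. Both moving parts share one core: a carbonyl carbon, an amide nitrogen carrying its own hydrogen, and an aromatic five-membered ring on that nitrogen. Both geometries and energies were obtained with the neural network potential OrbMol v2. The partners on that core differ. In case A the ring on N6 is a thiophene, joined at C2 beside the sulfur, and C7 holds a pyrazole through C4, with a fluorinated naphthalene on that pyrazole. In case B the ring on N13 is a pyrazole, joined at C11 beside the ring nitrogen that carries H10, and C14 holds a further amide carbonyl bearing O9.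

Take case A first. C2 and H6 of case A trade places: C2 is on the side of O3 at the start, H6 at the end. The dihedral angle O3-C7-N6-H6 of case A is about 175° at the start, 69° in the transition structure and about 0° at the end. The torsion angle O3-C7-N6-C2 of case A goes from about 0° at the start to -61° at the transition state and to about -165° at the end. At the transition state C2 and H6 of case A straddle the carbonyl plane and lean toward O3. C7-N6 of case A reads 1.44 Å at the saddle point, against 1.37 Å at the start and 1.38 Å at the end. The angle sum at N6 of case A is 360° at the start, about 340° in the transition structure and 359° at the end. At the saddle point C7-O3 of case A comes to 1.20 Å; it is 1.21 Å at the start and 1.21 Å at the end. The neighbours join in. The group joined through C4-C7 of case A turns as well, and the group joined through N6-C2 of case A turns as well. At the start C7-C4 of case A is 1.49 Å, at the saddle point 1.46 Å, at the end 1.48 Å. The departure from flat about N6-C2 of case A moves from about 15° through about 10° at the saddle to about 55°. Energies are gas-phase electronic energy, counted from the starting minimum. The turn runs over a 14.9 kcal/mol barrier for case A. Each barrier comes from one starting conformer only. Counted from the start, the final form of case A is 2.7 kcal/mol higher, and the profile gives a barrier of 12.2 kcal/mol for the way back of case A. OrbMol v2 was trained to match ωB97M-V in def2-TZVPD.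

Now the other amide, with two contacts to follow. At the start C11 of case B stands on the side of O8, and at the end H13 does. C11-N13 of case B turns as well on the way. C14-N13 of case B reads 1.42 Å in the transition structure, against 1.34 Å at the start and 1.36 Å at the end. H10···O8 of case B is 2.2 Å at the start, 2.7 Å at the saddle point and 4.7 Å at the end. At the start the contact H13···O9 of case B is 2.2 Å, at the saddle point 3.4 Å, at the end 3.8 Å. The climb here reaches a saddle point 27.0 kcal/mol above the start for case B. A single way over the top was located for each molecule, and more may exist. The step of case B ends 8.7 kcal/mol above its start. Case B has the higher barrier, 12.1 kcal/mol above that of case A. Case A has a pyrazole on C7 and a thiophene on N6, while case B has a further carbonyl on C14 and a pyrazole on N13. These are different molecules, so a gap in barrier need not come from the axis alone.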